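`N#CC[C@:9]1(c2ccccc2)[CH2:6][C:5](=O)[O:7]1`

Two bonds have to break on each route out of this ring, and the two routes share neither of them: C6-C9 and O7-C5 on one, C6-C5 and C9-O7 on the other. The starting material is a four-membered ring of three carbons and one oxygen. In the labelled drawing, `N#CC[C@:9]1(c2ccccc2)[CH2:6][C:5](=O)[O:7]1`, C9 carries the phenyl group and the cyanomethyl chain, C5 is the carbonyl carbon, C6 is the methylene between C9 and C5, and O7 links C5 back to C9. As a synthetic chemist I read this ring as something that can be cut in two ways.

Cut C6-C9 and O7-C5, and C5 leaves with C6 as a ketene, `[CH2:6]=[C:5]=O`, while C9 keeps O7 in the ketone `N#CC[C:9](=[O:7])c1ccccc1`. On this route C6-C5 rises to a double bond, and C9-O7 rises to a double bond. Written in full, the ketene route is `N#CC[C@:9]1(c2ccccc2)[CH2:6][C:5](=O)[O:7]1>>N#CC[C:9](c1ccccc1)=[O:7].O=[C:5]=[CH2:6]`. Cut C6-C5 and C9-O7 instead, and C5 leaves with O7 as carbon dioxide, `O=[C:5]=[O:7]`, while C9 keeps C6 in the alkene `[CH2:6]=[C:9](CC#N)c1ccccc1`. On this route C6-C9 rises to a double bond, and O7-C5 rises to a double bond. Written in full, the carbon dioxide route is `N#CC[C@:9]1(c2ccccc2)[CH2:6][C:5](=O)[O:7]1>>N#CC[C:9](c1ccccc1)=[CH2:6].O=[C:5]=[O:7]`.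

Three things are open. How far has each bond stretched at each transition state? How high is each barrier? What differs between the atoms of the two transition states?

One convention is needed for the structures: charges are IAO charges and bond orders are Wiberg bond orders in the IAO basis, at B3LYP-D3(BJ)/def2-SVP. Take the ketene route. Its optimised transition state has 2.36 Å for C6-C9 and 1.68 Å for O7-C5 at the transition state of the loss of a ketene path. Turn to the carbon dioxide route, where the saddle point has 1.70 Å for C6-C5 and 2.27 Å for C9-O7 at the transition state of the loss of carbon dioxide path. On the progress of these two bonds, at the transition state of the loss of carbon dioxide path, C9-O7 is further along than C6-C5. For the position of the saddle points along their routes, the transition state is central in both paths.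

Now the heights of the two routes. What follows is electronic energy at ωB97M-V/def2-TZVP on geometries from B3LYP-D3(BJ)/def2-SVP in the gas phase wherever nothing else is named, with each barrier counted from the reactant at its lowest located minimum. In the calculation, going from the loss of carbon dioxide path to the loss of a ketene path raises the barrier in electronic energy above the reactant at its lowest located minimum at ωB97M-V/def2-TZVP//B3LYP-D3(BJ)/def2-SVP in the gas phase by 16.7 kcal/mol, from 40.3 kcal/mol to 57.0 kcal/mol. The loss of carbon dioxide path is favoured over the loss of a ketene path, of the paths computed. For a second reading of the two barriers, the barrier in electronic energy above the reactant at its lowest located minimum at B3LYP-D3(BJ)/def2-SVP in the gas phase on the loss of a ketene path, 50.2 kcal/mol, is higher than that on the loss of carbon dioxide path, 33.1 kcal/mol. The two product pairs can be set side by side as well: the reaction energy in electronic energy between the separate, relaxed molecules of the two sides at ωB97M-V/def2-TZVP//B3LYP-D3(BJ)/def2-SVP in the gas phase on the loss of carbon dioxide path, -7.8 kcal/mol, is lower than that on the loss of a ketene path, 28.2 kcal/mol.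

Next come the ring atoms at the two transition states, one at a time. For the methylene carbon, the charge on C6 at the transition state of the loss of a ketene path, -0.44 e, is more negative than that at the transition state of the loss of carbon dioxide path, -0.36 e. At the carbon that bears the phenyl group, the charge on C9 at the transition state of the loss of carbon dioxide path, 0.24 e, is more negative than that at the transition state of the loss of a ketene path, 0.35 e. At the ring oxygen, the charge on O7 at the transition state of the loss of a ketene path, -0.41 e, is more positive than that at the transition state of the loss of carbon dioxide path, -0.55 e. The carbonyl carbon remains: the charge on C5 at the transition state of the loss of carbon dioxide path, 0.55 e, is more positive than that at the transition state of the loss of a ketene path, 0.46 e. Does the charge on C5 at the transition state go along with the barrier in this pair?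

In this pair the lower barrier in electronic energy above the reactant at its lowest located minimum at ωB97M-V/def2-TZVP//B3LYP-D3(BJ)/def2-SVP in the gas phase goes with the more positive charge on C5 at the transition state.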